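A: Take the ring of six reacting atoms at the saddle point of `F[C@@H:7]([CH:9]=[CH2:5])[CH2:2][C:1](c1ccccc1)=[CH2:6]>>F/[CH:7]=[CH:9]/[CH2:5][CH2:6][C:1](c1ccccc1)=[CH2:2]`: C5, C9, C7, C2, C1 and C6, in that order around the ring.

B: Which bonds change in it?

A: C5-C6 forms and C7-C2 breaks. C5-C9 drops to a single bond, and C1-C6 drops to a single bond. C9-C7 rises to a double bond, and C2-C1 rises to a double bond. The fluorine stays on C7 and the phenyl group stays on C1.

A: As drawn, from left to right, this step is a Cope rearrangement.

B: Where was the geometry found?

A: The saddle point and the minima on both sides were optimised at B3LYP-D3(BJ)/def2-SVP, in the gas phase. At that saddle point the six atoms lie in a boat. Every other level here is a single point on those optimised structures.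

B: Then what is open? How high is the barrier, how far does that number differ from level to level, and what energy lies between reactant and product?

A: Begin with the convention. What follows is electronic energy at B3LYP-D3(BJ)/def2-SVP in the gas phase, with each barrier counted from the reactant at its lowest located minimum, wherever nothing else is named. The step carries a 39.5 kcal/mol barrier in electronic energy above the reactant at its lowest located minimum at B3LYP-D3(BJ)/def2-SVP in the gas phase.

B: And the single points, one functional after another?

A: The opening single point gives a 42.9 kcal/mol barrier in electronic energy above the reactant at its lowest located minimum at B3LYP/def2-SVP//B3LYP-D3(BJ)/def2-SVP in the gas phase. Next comes a 39.2 kcal/mol barrier in electronic energy above the reactant at its lowest located minimum at B3LYP-D3(BJ)/6-31G(d)//B3LYP-D3(BJ)/def2-SVP in the gas phase. The calculation then arrives at a 44.2 kcal/mol barrier in electronic energy above the reactant at its lowest located minimum at M06-2X/6-31G(d)//B3LYP-D3(BJ)/def2-SVP in the gas phase. A further single point yields a 40.6 kcal/mol barrier in electronic energy above the reactant at its lowest located minimum at PBE0-D3(BJ)/def2-TZVP//B3LYP-D3(BJ)/def2-SVP in the gas phase. The final one gives a 46.4 kcal/mol barrier in electronic energy above the reactant at its lowest located minimum at ωB97M-V/def2-TZVP//B3LYP-D3(BJ)/def2-SVP in the gas phase.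

B: Now the product side. What separates the two minima?

A: The step comes out with a 0.9 kcal/mol reaction energy in electronic energy between the reactant and the product, each at its lowest located minimum at B3LYP-D3(BJ)/def2-SVP in the gas phase. The single points start from a 0.8 kcal/mol reaction energy in electronic energy between the reactant and the product, each at its lowest located minimum at B3LYP/def2-SVP//B3LYP-D3(BJ)/def2-SVP in the gas phase. Next stands a 0.9 kcal/mol reaction energy in electronic energy between the reactant and the product, each at its lowest located minimum at B3LYP-D3(BJ)/6-31G(d)//B3LYP-D3(BJ)/def2-SVP in the gas phase. After it comes a 1.1 kcal/mol reaction energy in electronic energy between the reactant and the product, each at its lowest located minimum at M06-2X/6-31G(d)//B3LYP-D3(BJ)/def2-SVP in the gas phase. Then the calculation has a 0.2 kcal/mol reaction energy in electronic energy between the reactant and the product, each at its lowest located minimum at PBE0-D3(BJ)/def2-TZVP//B3LYP-D3(BJ)/def2-SVP in the gas phase. The final single point gives a 1.4 kcal/mol reaction energy in electronic energy between the reactant and the product, each at its lowest located minimum at ωB97M-V/def2-TZVP//B3LYP-D3(BJ)/def2-SVP in the gas phase.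

B: Back to the barrier, then. What does the dispersion term do to it?

A: At B3LYP-D3(BJ)/def2-SVP, in electronic energy, the D3(BJ) dispersion term lowers the barrier, counted from the reactant at its lowest located minimum, by 3.4 kcal/mol.

B: And the shifts of the other levels, taken in the same order?

A: Set against B3LYP-D3(BJ)/def2-SVP, B3LYP-D3(BJ)/6-31G(d)//B3LYP-D3(BJ)/def2-SVP moves the barrier, counted from the reactant at its lowest located minimum, by 0.3 kcal/mol: the two values count as about the same; both barriers are in electronic energy in the gas phase.

A: Set against B3LYP-D3(BJ)/def2-SVP, M06-2X/6-31G(d)//B3LYP-D3(BJ)/def2-SVP raises the barrier, counted from the reactant at its lowest located minimum, by 4.7 kcal/mol; both barriers are in electronic energy in the gas phase.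

A: Set against B3LYP-D3(BJ)/def2-SVP, PBE0-D3(BJ)/def2-TZVP//B3LYP-D3(BJ)/def2-SVP raises the barrier, counted from the reactant at its lowest located minimum, by 1.1 kcal/mol; both barriers are in electronic energy in the gas phase.

A: Set against B3LYP-D3(BJ)/def2-SVP, ωB97M-V/def2-TZVP//B3LYP-D3(BJ)/def2-SVP raises the barrier, counted from the reactant at its lowest located minimum, by 6.9 kcal/mol; both barriers are in electronic energy in the gas phase.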